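In `C/[N+:7]([O-:1])=[CH:2]/C1CC1`, N7 carries a methyl group, a formal positive charge and the oxygen O1, which has a formal negative charge; C2 is doubly bonded to N7 and bears a hydrogen and a cyclopropyl group. In `C/[CH:4]=[CH:9]\C(F)(F)F`, the double bond joins C4, which bears a methyl group, to C9, which bears a trifluoromethyl group. Each alkene carbon thus has one substituent and one hydrogen. The step is drawn as `C/[N+:7]([O-:1])=[CH:2]/C1CC1.C/[CH:4]=[CH:9]\C(F)(F)F>>C[N:7]1[O:1][C@@H:9](C(F)(F)F)[C@@H:4](C)[C@@H:2]1C1CC1`.

The step drawn here, read from left to right, is a 1,3-dipolar cycloaddition of a nitrone to an alkene.

C2-C4 forms and O1-C9 forms. C2-N7 drops to a single bond, and C4-C9 drops to a single bond. The product is a five-membered ring in which nitrogen and oxygen are neighbours.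

From the structures one would expect the trifluoromethyl group to lower the empty orbital of the alkene and trim the barrier relative to a plain alkene. The forecaster reasoned that substitution at both alkene carbons would keep the barrier from being very low. It reasoned that trading two pi bonds for two sigma bonds should make the reaction strongly exothermic. It thought that the substituents on three contiguous stereocentres should reduce this somewhat.

For the energies, what follows is electronic energy at ωB97M-V/def2-TZVP on geometries from B3LYP-D3(BJ)/def2-SVP in the gas phase, with each barrier counted from the separated molecules, wherever nothing else is named. The climb to the transition state comes to a barrier of 14.5 kcal/mol in electronic energy above the separated molecules at ωB97M-V/def2-TZVP//B3LYP-D3(BJ)/def2-SVP in the gas phase. The blind forecast of 15.0 kcal/mol for the barrier in electronic energy above the separated molecules at ωB97M-V/def2-TZVP//B3LYP-D3(BJ)/def2-SVP in the gas phase proved 0.5 kcal/mol too high, which counts as a hit.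

This is one saddle point, and each kind of energy assigns it a value of its own. Zero-point energy enters next, with a barrier of 16.0 kcal/mol in electronic energy with zero-point energy above the separated molecules at ωB97M-V/def2-TZVP//B3LYP-D3(BJ)/def2-SVP in the gas phase. The enthalpy of activation is the enthalpy of the transition state minus that of the starting molecules, with zero-point, thermal and pressure-volume terms included. Enthalpy gives a barrier of 15.3 kcal/mol in enthalpy above the separated molecules at ωB97M-V/def2-TZVP//B3LYP-D3(BJ)/def2-SVP in the gas phase. Passing to free energy brings a barrier of 30.3 kcal/mol in free energy (harmonic, 1 atm) above the separated molecules at ωB97M-V/def2-TZVP//B3LYP-D3(BJ)/def2-SVP in the gas phase. The low-mode treatment yields a barrier of 30.4 kcal/mol in free energy (low modes after Grimme, 1 atm) above the separated molecules at ωB97M-V/def2-TZVP//B3LYP-D3(BJ)/def2-SVP in the gas phase. A change of standard state yields a barrier of 28.4 kcal/mol in free energy (harmonic, 1 M) above the separated molecules at ωB97M-V/def2-TZVP//B3LYP-D3(BJ)/def2-SVP in the gas phase. Both changes applied at once give a barrier of 28.5 kcal/mol in free energy (low modes after Grimme, 1 M) above the separated molecules at ωB97M-V/def2-TZVP//B3LYP-D3(BJ)/def2-SVP in the gas phase.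

All of these values count from the separated molecules. The two partners also form a complex at the reactant end of the path, and that minimum is a second starting point. From it the calculation has a barrier of 19.9 kcal/mol in electronic energy above the complex of the two partners at ωB97M-V/def2-TZVP//B3LYP-D3(BJ)/def2-SVP in the gas phase. The same saddle point stands at a barrier of 24.8 kcal/mol in free energy (harmonic, 1 atm) above the complex of the two partners at ωB97M-V/def2-TZVP//B3LYP-D3(BJ)/def2-SVP in the gas phase. Counted from the complex of the two partners the barrier in electronic energy at B3LYP-D3(BJ)/def2-SVP in the gas phase is 8.3 kcal/mol higher than counted from the separated molecules. One caution: in a basis of this size each partner borrows the other's basis functions once the two are close, which lowers the complex and the transition state by a few kcal/mol against the separated molecules (basis-set superposition).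

The geometry level records a reaction energy of -18.1 kcal/mol in electronic energy between the minima at the two ends of the path at B3LYP-D3(BJ)/def2-SVP in the gas phase. The step delivers a reaction energy of -24.2 kcal/mol in electronic energy between the minima at the two ends of the path at ωB97M-V/def2-TZVP//B3LYP-D3(BJ)/def2-SVP in the gas phase. The calculation reaches a reaction energy of -32.4 kcal/mol in electronic energy between the separate, relaxed molecules of the two sides at ωB97M-V/def2-TZVP//B3LYP-D3(BJ)/def2-SVP in the gas phase. The blind forecast of -32.0 kcal/mol for the reaction energy in electronic energy between the separate, relaxed molecules of the two sides at ωB97M-V/def2-TZVP//B3LYP-D3(BJ)/def2-SVP in the gas phase proved 0.4 kcal/mol too high, which counts as a hit.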